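Here is the step on the board today: `C[C:3](=[CH2:9])[C:6](F)=[CH2:8].c1cncc(C[CH:5]=[O:1])c1>>C[C:3]1=[C:6](F)[CH2:8][O:1][C@@H:5](Cc2cccnc2)[CH2:9]1`. You start with the bonds that have to be made, and those are C9-C5 and C8-O1. Which end of one partner meets which end of the other? The labels tell you: the methylene end C9 goes to the carbonyl carbon C5, and the methylene end C8 goes to the carbonyl oxygen O1. And the bonds that change their character? C5-O1 drops to a single bond, C9-C3 drops to a single bond, C6-C8 drops to a single bond, and C3-C6 rises to a double bond. The step drawn here, read from left to right, is a hetero-Diels-Alder reaction of a diene with a heterodienophile.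

Now read the partners. In `[CH2:9]=[C:3](C)[C:6](=[CH2:8])F`, C3 carries the methyl group and C6 carries the fluorine. In the aldehyde `[O:1]=[CH:5]Cc1cccnc1`, C5 bears a methylene group leading to a pyridine ring. In the product you can count a ring of six atoms: C3, C6, C8, O1, C5 and C9.

At the saddle point the reacting atoms form a ring of six atoms, and the transition state is exo. That saddle point and the minima on both sides were optimised at B3LYP-D3(BJ)/def2-SVP in the gas phase, and every other level you meet today is a single point on those geometries. So what do you want to ask? How high is the barrier at each level, what is the reaction energy at each level, and how far does each barrier stand from the one at the geometry's own level?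

One convention for all that comes: energies are given in electronic energy at B3LYP-D3(BJ)/def2-SVP in the gas phase and a barrier is counted from the separated molecules, unless something else is named. Start with the geometry's own level, where you get a 19.8 kcal/mol barrier above the separated molecules, in electronic energy at B3LYP-D3(BJ)/def2-SVP in the gas phase. Next, take the first functional in its two basis sets. The calculation yields a 28.5 kcal/mol barrier above the separated molecules, in electronic energy at B3LYP/def2-SVP//B3LYP-D3(BJ)/def2-SVP in the gas phase. Its other basis set brings a 27.3 kcal/mol barrier above the separated molecules, in electronic energy at B3LYP/6-31G(d)//B3LYP-D3(BJ)/def2-SVP in the gas phase. What about the second functional? For the same saddle point you find a 22.7 kcal/mol barrier above the separated molecules, in electronic energy at M06-2X/6-31G(d)//B3LYP-D3(BJ)/def2-SVP in the gas phase. Its other basis set gives you a 26.7 kcal/mol barrier above the separated molecules, in electronic energy at M06-2X/def2-TZVP//B3LYP-D3(BJ)/def2-SVP in the gas phase.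

What about the two ends of the step? Keep the same order of levels. You begin with a -28.4 kcal/mol reaction energy between the separate, relaxed molecules of the two sides, in electronic energy at B3LYP-D3(BJ)/def2-SVP in the gas phase. Next on the board comes a -21.7 kcal/mol reaction energy between the separate, relaxed molecules of the two sides, in electronic energy at B3LYP/def2-SVP//B3LYP-D3(BJ)/def2-SVP in the gas phase. The following line is a -21.6 kcal/mol reaction energy between the separate, relaxed molecules of the two sides, in electronic energy at B3LYP/6-31G(d)//B3LYP-D3(BJ)/def2-SVP in the gas phase. For the second functional you write down a -33.8 kcal/mol reaction energy between the separate, relaxed molecules of the two sides, in electronic energy at M06-2X/6-31G(d)//B3LYP-D3(BJ)/def2-SVP in the gas phase. The line that closes the series is a -28.3 kcal/mol reaction energy between the separate, relaxed molecules of the two sides, in electronic energy at M06-2X/def2-TZVP//B3LYP-D3(BJ)/def2-SVP in the gas phase.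

Back to the saddle point, then, and to the distance of each level from the geometry's own level. Take the first functional again. In electronic energy in the gas phase, the change from B3LYP-D3(BJ)/def2-SVP to B3LYP/def2-SVP//B3LYP-D3(BJ)/def2-SVP raises the barrier, counted from the separated molecules, by 8.7 kcal/mol. For its other basis set, in electronic energy in the gas phase, the change from B3LYP-D3(BJ)/def2-SVP to B3LYP/6-31G(d)//B3LYP-D3(BJ)/def2-SVP raises the barrier, counted from the separated molecules, by 7.5 kcal/mol (this shift includes the effect of dropping the dispersion correction). And the second functional? In electronic energy in the gas phase, the change from B3LYP-D3(BJ)/def2-SVP to M06-2X/6-31G(d)//B3LYP-D3(BJ)/def2-SVP raises the barrier, counted from the separated molecules, by 2.9 kcal/mol. With its other basis set, in electronic energy in the gas phase, the change from B3LYP-D3(BJ)/def2-SVP to M06-2X/def2-TZVP//B3LYP-D3(BJ)/def2-SVP raises the barrier, counted from the separated molecules, by 6.9 kcal/mol.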